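Look at the starting molecule, `C/[CH:4]=[C:7](/C)[CH:5](O)[CH:8]=O`, and read off what sits around the reacting atoms. C5 carries a hydroxyl group and is bonded to two carbon neighbours: the aldehyde carbon C8 on one side, the alkene carbon C7 on the other. C7 bears a methyl group and is drawn with a double bond to C4, and C4 carries a methyl group of its own and a hydrogen.

Now look at the product, `C[CH:4]([CH:8]=O)/[C:7](C)=[CH:5]\O`. Where has the aldehyde group gone? It sits on C4. So C5-C8 breaks and C8-C4 forms: the formyl group moves from one end of the three-carbon unit C5, C7, C4 to the other end. What happens to the unit itself? C7-C4 drops to a single bond, and C5-C7 rises to a double bond, which leaves the hydroxyl group on an alkene carbon. At the saddle point the reacting atoms C8, C5, C7 and C4 form a ring of four atoms.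

That is all you can take from the drawings. Two questions are open. How high is the barrier for this shift of the formyl group? And how does that number differ when other levels of theory are applied to the same optimised structures of the saddle point and its two minima?

You need a convention for the energies, and here it is: the level is B3LYP-D3(BJ)/def2-SVP in the gas phase and the energies are given in electronic energy, unless something else is named; a barrier is counted from the minimum at the reactant end of the path.

Take the barriers one level after another. As for the climb to the saddle point, keeping the structures of the saddle point and of the minima on both sides as B3LYP-D3(BJ)/def2-SVP gave them, the barrier in electronic energy above the minimum at the reactant end of the path in the gas phase is 50.7 kcal/mol at B3LYP-D3(BJ)/def2-SVP, 50.6 kcal/mol at M06-2X/def2-TZVP and 52.5 kcal/mol at ωB97M-V/def2-TZVP.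

What about the two ends of the path? At the geometry's own level the calculation finds a reaction energy of -6.5 kcal/mol in electronic energy between the minima at the two ends of the path at B3LYP-D3(BJ)/def2-SVP in the gas phase. The next level in our order yields a reaction energy of -4.2 kcal/mol in electronic energy between the minima at the two ends of the path at M06-2X/def2-TZVP//B3LYP-D3(BJ)/def2-SVP in the gas phase. From the third level you get a reaction energy of -4.2 kcal/mol in electronic energy between the minima at the two ends of the path at ωB97M-V/def2-TZVP//B3LYP-D3(BJ)/def2-SVP in the gas phase.

Now you can turn to the shifts in the barrier, in the same order of levels. Set against B3LYP-D3(BJ)/def2-SVP, M06-2X/def2-TZVP//B3LYP-D3(BJ)/def2-SVP moves the barrier, counted from the minimum at the reactant end of the path, by 0.1 kcal/mol, which counts as about the same, both in electronic energy in the gas phase. Set against B3LYP-D3(BJ)/def2-SVP, ωB97M-V/def2-TZVP//B3LYP-D3(BJ)/def2-SVP raises the barrier, counted from the minimum at the reactant end of the path, by 1.8 kcal/mol, both in electronic energy in the gas phase.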